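I start with what is drawn. In `C/[CH:5]=[C:9](/C)N`, C5 carries a methyl group and a hydrogen. C9 carries a methyl group and an amino group, and a double bond joins the two carbons. In `[H]/N=[CH:3]/[NH:7]C`, C3 carries a hydrogen and a doubly bonded nitrogen that bears its own hydrogen. C3 is also singly bonded to N7, and N7 carries a methyl group and a hydrogen. That is every group next to the reacting atoms. Now I write the reaction out: `C/[CH:5]=[C:9](/C)N.[H]/N=[CH:3]/[NH:7]C>>[H]/N=[CH:3]/[CH:5](C)[C:9](C)(N)[NH:7]C`.

Next I count the changes, one bond at a time. C3-C5 forms. N7-C9 forms. N7-C3 breaks. C9-C5 drops to a single bond. So two bonds form and one breaks in the same step. In the drawn product C3 still has its doubly bonded nitrogen, and C5 joins C3 to C9. C9 holds its methyl group, its amino group and N7. The methylamino group has moved from C3 to C9. At the transition state the reacting atoms C3, C5, C9 and N7 form a ring of four atoms.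

What should happen across that ring? I go to a forecaster's reasoning from the structures alone. The forecaster reasoned that the amino group on C9 would make C5 the nucleophilic end of the double bond. It reasoned that C3 between its two nitrogens would be the electrophilic carbon. The forecaster argued that attack of C5 on C3 would build iminium character at C9. That site should then be ready to capture N7. The forecaster concluded that C3-C5 would form first, because the push from C5 should have to make C9 electrophilic enough to accept N7. The rupture of N7-C3 and the formation of N7-C9 should come in a second phase behind the transition state. The forecaster expected a path in two stages. It expected the transition state near the middle of that path. The forecaster thought that a polar arrangement between neutral partners would cost energy. It expected the four-centre geometry to add to the cost, and it expected the amino group and the push and pull of the amidine to lower the barrier.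

Now I turn to the calculation and walk the path from the reactant end. Unless something else is named, an energy here is an electronic energy at B3LYP-D3(BJ)/def2-SVP in the gas phase, and a barrier is counted from the complex of the two partners. The bond orders are of Wiberg's kind, in the IAO basis.

Where is the saddle point? The transition state comes at 44% of the stretch of the path in which the bonds change. The blind forecast that the transition state would be central holds: judged by how far the bond changes have come, the transition state is central.

I stop at the top and read the three bonds that form or break. 44% into the stretch of the path in which the bonds change, the electronic energy at B3LYP-D3(BJ)/def2-SVP in the gas phase stands at 52.8 kcal/mol above the complex of the two partners; C3-C5 is 1.66 Å long (bond order 0.79), N7-C9 is 1.96 Å long (0.43), N7-C3 is 1.52 Å long (0.87). At the transition state, N7-C9 is less advanced than C3-C5, and N7-C9 is further along than N7-C3 at the transition state.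

How high is that top? The climb comes out as a 52.8 kcal/mol barrier in electronic energy above the complex of the two partners at B3LYP-D3(BJ)/def2-SVP in the gas phase. Beside it stands a 51.6 kcal/mol barrier in electronic energy above the complex of the two partners at ωB97M-V/def2-TZVP//B3LYP-D3(BJ)/def2-SVP in the gas phase. On the height, the blind forecast of 31.0 kcal/mol for the barrier in electronic energy above the complex of the two partners at B3LYP-D3(BJ)/def2-SVP in the gas phase was 21.8 kcal/mol too low.

Now the sequence. Do the bonds change together or one after the other? I take them in turn. C3-C5 is half changed at 24% of the stretch of the path in which the bonds change. N7-C9 is half changed at 46% of that stretch. N7-C3 is half changed at 70% of that stretch. Along the path C3-C5 changes before N7-C9, and along the path N7-C3 lags behind N7-C9. The blind forecast that C3-C5 would change before N7-C3 along the path holds: along the path N7-C3 lags behind C3-C5. As for the form of the path, the forecast that the path would run in two stages does not hold: the path has a single stage.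

One more stop. Past the saddle point I read the same three bonds again. 75% into the stretch of the path in which the bonds change, the electronic energy at B3LYP-D3(BJ)/def2-SVP in the gas phase stands at 41.9 kcal/mol above the complex of the two partners; C3-C5 is 1.59 Å long (bond order 0.90), N7-C9 is 1.57 Å long (0.83), N7-C3 is 1.75 Å long (0.52). At 75% of that stretch the path is not yet at its end: the energy there lies 40.5 kcal/mol above the minimum at the product end of the path. The calculation gives a 1.4 kcal/mol reaction energy in electronic energy between the minima at the two ends of the path at B3LYP-D3(BJ)/def2-SVP in the gas phase. For steps of this kind the more reliable ωB97M-V/def2-TZVP puts the reaction energy about 4 kcal/mol lower than B3LYP-D3(BJ)/def2-SVP does, which would make it about -3 kcal/mol for this step. In electronic energy the step is therefore downhill, not uphill.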